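The ethyl member: `CC[N:8]([SiH3:9])[C:6](C)=[O:2]>>CC/[N:8]=[C:6](\C)[O:2][SiH3:9]`

The isopropyl member: `CC(C)[N:8]([C:6](C)=[O:2])[SiH3:9]>>CC(C)/[N:8]=[C:6](\C)[O:2][SiH3:9]`

One class holds both reactions shown: taken from left to right as drawn, either one is a 1,3-shift of a silyl group from nitrogen to oxygen.

One group separates the two reactions: N8 carries an ethyl group in the ethyl member and an isopropyl group in the isopropyl member. On the left-hand side of each reaction stands a molecule in which N8 is bonded to three atoms: Si9 of the silyl group, C6 of the acetyl group, and the attached carbon of the varied group. In that acetyl group, C6 is double-bonded to O2 and bears a methyl group. On the right-hand side of each stands an isomer with the silyl group on O2. For both members, Si9-O2 is the new bond and Si9-N8 is lost. N8-C6 rises to a double bond, and C6-O2 drops to a single bond. The varied group stands on N8 on each side, directly on an atom whose bonds change, and next to C6; on the left-hand side it is also next to Si9.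

Lower means further towards the negative; at 1.0 kcal/mol or less apart, two reaction energies are too close to call; for both members the reaction energy is taken between the reactant and the product, each at its lowest located minimum, right-hand side less left-hand side; structures are not part of the comparison: reactants and products are those of B3LYP-D3(BJ)/def2-SVP, and so are the harmonic frequencies; neither the level nor the medium changes: each number is a reaction energy at B3LYP-D3(BJ)/def2-SVP in the gas phase; each free energy is that of ideal gases at 1 atm and 298.15 K.

Taken in electronic energy, the reaction energy is 5.8 kcal/mol in the ethyl member's case and 4.3 kcal/mol in the isopropyl member's; the difference comes to 1.5 kcal/mol, and the lower value belongs to the isopropyl member.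

In free energy the reaction energy of the ethyl member is 4.5 kcal/mol and that of the isopropyl member 2.9 kcal/mol; the two differ by 1.6 kcal/mol, with the isopropyl member the lower.

The isopropyl member's reaction energy less the ethyl member's equals the energy of an exchange on paper, in which the isopropyl member's reaction runs forwards and the ethyl member's backwards.

Between electronic energy and free energy the shifts in reaction energy are -1.3 kcal/mol for the ethyl member, -1.4 kcal/mol for the isopropyl member; that takes the difference from -1.5 kcal/mol to -1.6 kcal/mol: a change of 0.1 kcal/mol.

For this class the count runs over 216 pairs, which draw on 160 reactions: a reaction energy shifts by 0.9 kcal/mol in the median, a difference by 0.5 kcal/mol (sizes only); eight in ten differences change by 1.0 kcal/mol at most; ranking is possible in electronic energy for 95 pairs: in free energy the ranking comes out the same in 66, opposite in none, too close to call in 29; this pair was itself counted for the class.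

For a pair of the class that was not counted, no correction is applied: the difference in electronic energy is taken over in free energy, and eight times out of ten that misses by 1.0 kcal/mol or less; the ranking is kept in 66 of 95 ranked pairs; single reaction energies are shifted more, but less than twice as much: 0.9 kcal/mol against 0.5 kcal/mol in the median; the 1.0 kcal/mol reflects how the differences scatter, not how accurate the harmonic treatment is.

Held against that rule, this pair's difference changes by 0.1 kcal/mol, within the rule's 1.0 kcal/mol; in electronic energy as in free energy, the lower reaction energy belongs to the isopropyl member.

How often such an estimate holds was counted on some computed cases of the class; for further cases it may hold less often.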